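The question asks what stands on each side of this step, and which bonds between its named atoms are new and which are gone. In the reactant `C[B@H-:6](Cc1ccccc1)[N+:7](C)=[CH2:2]`, boron B6 bears a methyl group, the hydrogen H6 and a benzyl group, whose phenyl ring is joined to B6 through a methylene carbon, and B6 is also bonded to nitrogen N7. N7 bears a methyl group and stands in a double bond to C2, a methylene end. The product is `C[B:6](Cc1ccccc1)[N:7](C)[CH3:2]`. As drawn, from left to right, this step is a hydride shift from boron to carbon in the Lewis adduct of a borane and an imine. The step starts from the Lewis adduct of the borane and the imine, and the B-N bond stays; the saddle point and the path are computed here for that adduct alone, in the gas phase. The reactant carries two formal charges, a negative one on B6 and a positive one on N7, and B6 holds four bonds. The product is a neutral aminoborane with no formal charge on any atom, and its B6 holds three bonds: to the methyl carbon, the benzyl carbon and N7. H6 passes from B6 to C2. The new bond is H6-C2, which forms, and the bond that is gone is B6-H6, which breaks. C2-N7 drops to a single bond. C2 bears two hydrogens in the reactant and three in the product, where it is a second methyl group on N7. A reaction energy is the difference between the reactant and the product, each at its lowest located minimum; the comparison is of electronic energies in the gas phase; both levels are run on one set of geometries, from B3LYP-D3(BJ)/def2-SVP. This step's reaction energy is -30.2 kcal/mol at B3LYP-D3(BJ)/def2-SVP and -29.2 kcal/mol at B3LYP-D3(BJ)/def2-TZVP: a shift of +1.0 kcal/mol. Within the class, over 90 counted steps, the shift has a median of +1.3 kcal/mol, eight of ten from +0.9 kcal/mol to +1.6 kcal/mol; this step, one of those counted, lies inside that span. On a further step of the class, the reaction energy at B3LYP-D3(BJ)/def2-TZVP is estimated as the one at B3LYP-D3(BJ)/def2-SVP plus 1.3 kcal/mol, usually to within 0.4 kcal/mol (how far that span reaches from its median); the margin tells how well the one level can stand in for the other in this class, not how accurate either is. This step by the rule: -30.2 kcal/mol plus 1.3 kcal/mol comes to -28.9 kcal/mol; the calculation at B3LYP-D3(BJ)/def2-TZVP has -29.2 kcal/mol, 0.3 kcal/mol away, inside the margin.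

How often such an estimate holds was counted on some computed cases of the class; for further cases it may hold less often.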